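`c1cc(-c2ccoc2)[n:9][c:4]([N:1]=[N+:6]=[N-:8])c1>>c1cc(-c2ccoc2)[n:9]2[n:8][n:6][n:1][c:4]2c1`

`c1cc(-c2ccncc2)[n:9][c:4]([N:1]=[N+:6]=[N-:8])c1>>c1cc(-c2ccncc2)[n:9]2[n:8][n:6][n:1][c:4]2c1`

The two reactions drawn here belong to one class: read from left to right, each is an azide-tetrazole ring closure.

The single change between the two structures is one ring substituent: a five-membered ring with one oxygen atom in the 3-furyl member, and a six-membered ring with one nitrogen atom in the 4-pyridyl member. Each reactant is built on a pyridine ring whose nitrogen, N9, is flanked by two substituted carbons. One of these, C4, carries the azide chain through N1, with N6 drawn with a formal positive charge and the terminal atom N8 with a formal negative charge. The other carries the varied group.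

In both reactions one bond forms, N9-N8, joining the ring nitrogen to the terminal azide nitrogen, and the drawing shows no bond that breaks. The new bond closes a five-membered ring of C4, N1, N6, N8 and N9, which holds four nitrogen atoms and one carbon atom. The varied group stands on the carbon next to N9, an atom of the new bond, and so sits one atom away from the reacting centre. It stays outside the new ring. Each product is a fused bicycle without formal charges: a tetrazole ring that shares C4 and N9 with the original six-membered ring.

The two barriers have the same kind of zero: the reactant at its lowest located minimum; the energies in both media rest on the geometries optimised in the gas phase; two barriers that lie 1.0 kcal/mol or less apart count as too close to call; every barrier below is an electronic energy at B3LYP-D3(BJ)/def2-SVP.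

In the gas phase, the 3-furyl member has a barrier of 19.6 kcal/mol and the 4-pyridyl member one of 21.1 kcal/mol; between the two lies a gap of 1.5 kcal/mol, the 3-furyl member being the lower.

The 3-furyl member comes to a barrier of 18.7 kcal/mol in a conductor-like polarizable continuum model of acetonitrile, the 4-pyridyl member to one of 19.9 kcal/mol: the 3-furyl member has the lower barrier, by 1.2 kcal/mol.

Set against the gas phase, the conductor-like model of acetonitrile moves the 3-furyl member's barrier by -0.9 kcal/mol and the 4-pyridyl member's by -1.2 kcal/mol: the gap (the 4-pyridyl member's barrier less the 3-furyl member's) goes from +1.5 kcal/mol to +1.2 kcal/mol and so moves by 0.3 kcal/mol.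

Among 442 counted pairs that 386 reactions of the class form, a barrier's move has a median size of 1.0 kcal/mol, a gap's move one of 0.3 kcal/mol, and eight of ten gaps move by no more than 0.5 kcal/mol; of the 85 pairs whose gap is called in the gas phase, the order in the conductor-like model of acetonitrile is the same in 62, the reverse in none and too close to call in 23; the count takes in this pair too.

Where a further pair of the class comes in, the gap in the gas phase stands for the gap in the conductor-like model of acetonitrile, give or take 0.5 kcal/mol in eight cases of ten; a barrier by itself moves by 1.0 kcal/mol in the median, at least twice as far as a gap (0.3 kcal/mol); none of these numbers says how accurate the continuum model is.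

With 0.3 kcal/mol, the move of this pair's gap lies within the allowance of 0.5 kcal/mol; the pair's order holds: the 3-furyl member has the lower barrier in the gas phase and in the conductor-like model of acetonitrile.

How often such an estimate holds was counted on some computed cases of the class; for further cases it may hold less often.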